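`C[Si:5](C)(C)[C@H:7]1[CH:2]=[CH:4][C:1](Cl)=[CH:9]1`

How high is the barrier when the trimethylsilyl group moves from C7 to C2 on this chlorinated five-membered ring, and what does the transition state look like?

The forecaster reasoned from the drawings that the silyl group was making a sigmatropic shift from C7 to the neighbouring ring carbon C2. The forecaster argued that long, polarizable bonds to carbon would let silicon bridge the two ring carbons. The forecaster pictured a symmetric bridged transition state with silicon equally distant from C7 and C2. The forecaster inferred that reactant and product were constitutionally equivalent, so the step should be close to thermoneutral. The forecaster concluded that the transition state should lie centrally on the path. The forecaster reasoned that each partial bond would be stretched from an ordinary silicon-carbon single bond, and it guessed one common length for both. The forecaster judged that a silyl group would migrate more easily than hydrogen or carbon. The forecaster thought that chlorine on C1 would be remote from both reacting carbons and would change the barrier only mildly. From these thoughts it guessed a single figure for the barrier.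

Let us now go through the step patiently, beginning with what you can read off the drawing yourself. The reaction is `C[Si:5](C)(C)[C@H:7]1[CH:2]=[CH:4][C:1](Cl)=[CH:9]1>>C[Si:5](C)(C)[C@@H:2]1[CH:7]=[CH:9][C:1](Cl)=[CH:4]1`. Silicon stands on C7 in `C[Si:5](C)(C)[C@H:7]1[CH:2]=[CH:4][C:1](Cl)=[CH:9]1` and on C2 in `C[Si:5](C)(C)[C@@H:2]1[CH:7]=[CH:9][C:1](Cl)=[CH:4]1`. The ring keeps its five carbons. Si5-C2 forms and Si5-C7 breaks. C7-C9 and C4-C1 rise to double bonds, while C2-C4 and C1-C9 drop to single bonds. Chlorine stays on C1 throughout.

Look next at the two bonds to silicon. Silicon enters the path with Si5-C7 at 1.94 Å at the reactant end of the path. The optimised saddle point has Si5-C7 at 2.22 Å at the transition state, and the forecast of 2.40 Å for Si5-C7 was 0.18 Å too long. The partner bond in that structure comes out with Si5-C2 at 2.21 Å. The forecast of 2.40 Å for Si5-C2 was 0.19 Å too long. The new bond then settles with Si5-C2 at 1.94 Å at the product end of the path.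

Lengths are one measure, and bond orders are another. Charges are IAO charges and bond orders are Wiberg bond orders in the IAO basis, at B3LYP-D3(BJ)/def2-SVP. At the saddle point the calculation has an Si5-C2 bond order of 0.38 at the transition state beside an Si5-C7 bond order of 0.37. Around the ring, the two bonds drawn as new double bonds carry a C7-C9 bond order of 1.35 and a C4-C1 bond order of 1.41. The two drawn as new single bonds carry a C2-C4 bond order of 1.35 and a C1-C9 bond order of 1.41.

So how far has each bond to silicon come? Si5-C2 has made 48% of its change in bond order, and Si5-C7 has made 52% of its change in bond order. On average the two forming and breaking bonds stand at 50% of their change in bond order. Turning to the position of the saddle point, the blind forecast that the transition state would be central holds: this is a central transition state. Si5-C7 and Si5-C2 are about equally far along at the transition state, and along the path Si5-C7 and Si5-C2 change together. The path has a single stage. The motion across the saddle point comes with a single imaginary frequency of 305i cm-1. In that motion, Si5-C2 makes up 50% of the stretching of the two forming and breaking bonds in the imaginary mode, and Si5-C7 makes up 50% of the stretching of the two forming and breaking bonds in the imaginary mode.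

You may also like to follow the charges on the three reacting atoms. Si5 with a charge of 1.13 e at the reactant end of the path goes over to Si5 with a charge of 1.14 e at the transition state. The calculation takes the departure carbon from C7 with a charge of -0.35 e at the reactant end of the path to C7 with a charge of -0.23 e at the transition state. The receiving carbon runs from C2 with a charge of -0.15 e at the reactant end of the path to C2 with a charge of -0.24 e at the transition state.

That leaves your first question, the height. What follows is electronic energy at ωB97M-V/def2-TZVP on geometries from B3LYP-D3(BJ)/def2-SVP in the gas phase wherever nothing else is named, with each barrier counted from the minimum at the reactant end of the path. The overall balance of the step is a reaction energy in electronic energy between the minima at the two ends of the path at ωB97M-V/def2-TZVP//B3LYP-D3(BJ)/def2-SVP in the gas phase that comes to 0.0 kcal/mol. The climb to the saddle point comes out as a 13.7 kcal/mol barrier in electronic energy above the minimum at the reactant end of the path at ωB97M-V/def2-TZVP//B3LYP-D3(BJ)/def2-SVP in the gas phase. The blind forecast of 14.0 kcal/mol for the barrier in electronic energy above the minimum at the reactant end of the path at ωB97M-V/def2-TZVP//B3LYP-D3(BJ)/def2-SVP in the gas phase was 0.3 kcal/mol too high, which counts as a hit.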